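`N#C[C:8]1=[CH:3][CH:6]=[CH:7]C1.C[CH:9]=[O:2]>>C[C@@H:9]1[C@@:8]2(C#N)C[C@H:7]([CH:6]=[CH:3]2)[O:2]1`

`C[C:8]1=[CH:3][CH:6]=[CH:7]C1.C[CH:9]=[O:2]>>C[C@@:8]12C[C@@H:7]([CH:6]=[CH:3]1)[O:2][C@H:9]2C`

Each of the two reactions drawn here, read from left to right, is a hetero-Diels-Alder reaction of a diene with a heterodienophile.

In the cyano member and the methyl member alike, the heterodienophile is acetaldehyde, whose carbonyl carbon C9 carries a methyl group and is double-bonded to O2. The diene is in each case a substituted cyclopentadiene: a five-membered ring of C8, C3, C6, C7 and one methylene carbon, with its double bonds at C8-C3 and C6-C7. Two bonds form, C8-C9 and C7-O2, and the aldehyde comes to bridge the two ends of the diene. No bond breaks: C8-C3 drops to a single bond, C6-C7 drops to a single bond, C9-O2 drops to a single bond, and C3-C6 rises to a double bond. The one group that differs stands on C8: a cyano group in the cyano member, a methyl group in the methyl member. It is bonded directly to a reacting atom, the carbon that gains the new bond to C9. Each product is a bridged bicycle: a six-membered ring of C8, C3, C6, C7, O2 and C9, spanned from C8 to C7 by the methylene carbon. In both products C8 and C7 are the bridgeheads, and C8 is bonded to four carbons.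

The numbers compared are electronic energies at B3LYP-D3(BJ)/def2-SVP; gaps of 1.0 kcal/mol or less are left uncalled; the two barriers have one kind of zero: the separated molecules; the geometries come from the gas phase for both media. In the gas phase the barrier is 19.0 kcal/mol for the cyano member and 17.9 kcal/mol for the methyl member; the methyl member's is the lower by 1.1 kcal/mol. The cyano member comes to a barrier of 20.1 kcal/mol in a conductor-like polarizable continuum model of toluene, the methyl member to one of 18.5 kcal/mol, a gap of 1.6 kcal/mol with the methyl member as the lower. With the change of medium the cyano member's barrier moves by +1.1 kcal/mol and the methyl member's by +0.6 kcal/mol; taken as the methyl member's barrier less the cyano member's, the gap is -1.1 kcal/mol in the gas phase and -1.6 kcal/mol in the conductor-like model of toluene, a move of 0.5 kcal/mol. Among 507 counted pairs that 515 reactions of the class form, the median size of a barrier's move is 0.5 kcal/mol, that of a gap's move 0.3 kcal/mol; 0.7 kcal/mol or less holds for eight of ten gaps; of the 355 pairs whose gap is called in the gas phase, the order is kept in the conductor-like model of toluene by 337, turned round by none and too close to call for 18; the count holds this pair too. When a further pair of the class is taken up, what the gap is in the gas phase serves as the estimate in the conductor-like model of toluene, and 0.7 kcal/mol is what eight of ten keep within; a single barrier moves further, though by less than twice as much: 0.5 kcal/mol in the median against 0.3 kcal/mol; the 0.7 kcal/mol comes from the spread of the gaps' moves and holds nothing of the error of the continuum model. This pair's gap moves by 0.5 kcal/mol, within the 0.7 kcal/mol that eight of ten keep; the order of the two holds, with the methyl member the lower in the gas phase as in the conductor-like model of toluene.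

How often such an estimate holds was counted on some computed cases of the class; for further cases it may hold less often.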